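Question: for the rearrangement `[H]/N=[C:3](/O)[O:5][C:7](N)=[C:6](C)C>>[H]/N=[C:3](/O)[C:6](C)(C)[C:7](N)=[O:5]`, which bonds change, what does the transition state look like, and how high is the barrier in each direction?

Begin with the groups around the reacting atoms in the reactant `[H]/N=[C:3](/O)[O:5][C:7](N)=[C:6](C)C`. C3 carries an imino group and a hydroxyl group, and its third neighbour is the oxygen O5. O5 bridges C3 and C7. C7 bears an amino group and is drawn with a double bond to C6. C6 carries two methyl groups. In the product `[H]/N=[C:3](/O)[C:6](C)(C)[C:7](N)=[O:5]` the carbon C3 keeps its imino and hydroxyl groups but is attached to C6, which now has four single bonds, and C7 is drawn as the carbon of a carbonyl group with O5.

Setting the two drawings side by side gives the list of changes. C3-O5 breaks. C6-C3 forms. C6-C7 drops to a single bond, and C7-O5 rises to a double bond. The four atoms C3, O5, C7 and C6 are the only ones involved, so the reacting atoms form a ring of four atoms at the transition state, with C3 shifting from the oxygen to the carbon.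

What would one expect from the structures alone? The forecaster reasoned that a shift through a four-membered ring should be costly, since the migrating carbon would have to bridge oxygen and carbon with two stretched and poorly aligned partial bonds. It reasoned that the amino group on C7 should make C6 nucleophilic toward C3, and that the charge separation so created should bring the cost down somewhat. The forecaster judged the product side to be clearly favourable, so it expected a stretched C3-O5 bond beside a new C6-C3 bond that would still be long. The forecaster argued that the attack by C6 should push the oxygen out, so it expected the breaking bond to be further along in bond order than the forming one.

Now the geometry of the saddle point. The calculation gives C3-O5 at 1.61 Å and C6-C3 at 2.05 Å at the transition state. On the breaking bond: the forecast of 1.95 Å for C3-O5 came out 0.34 Å too long. On the forming bond: the forecast of 2.15 Å for C6-C3 came out 0.10 Å too long, which counts as a hit.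

How far has each bond changed there? A word on the measures is needed: the bond orders are of Wiberg's kind, in the IAO basis and the charges are IAO charges, at B3LYP-D3(BJ)/def2-SVP on the data set's geometries. The calculation gives a bond order of 0.62 for C3-O5 at the transition state and a bond order of 0.37 for C6-C3. In shares of the whole change: C3-O5 stands at 39% of its change in bond order, and C6-C3 stands at 40% of its change in bond order. On the comparison of the two: the blind forecast that C3-O5 would be further along than C6-C3 at the transition state stays open: the calculation does not settle it. The other two bonds of the ring show a bond order of 1.20 for C6-C7 at the transition state and a bond order of 1.21 for C7-O5. On the position as a whole: the saddle point is early.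

How is the charge spread over the ring? The calculation finds C3 with a charge of 0.47 e at the transition state, C6 with a charge of -0.14 e and O5 with a charge of -0.40 e.

Only the energies remain, and their convention comes before them: what follows is electronic energy at B3LYP-D3/TZVP in the gas phase wherever nothing else is named, with each barrier counted from the reactant as the data set optimised it on its own. The saddle point and the energies, at B3LYP-D3/TZVP, come from the RGD1 data set, which assigned the saddle point to this reaction with a trained classifier and reports no path followed from it at a DFT level; ours, on the data set's geometries, are the bond orders and charges, at B3LYP-D3(BJ)/def2-SVP. The data set lists this step in the opposite direction: the side told here as the reactant is the one that it lists as the product, and the barrier told here is counted from the data set's own energies of the saddle point and of that side.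

How high is the barrier? The calculation gives a 40.8 kcal/mol barrier in electronic energy at B3LYP-D3/TZVP in the gas phase (above the reactant as the data set optimised it on its own). On this number: the blind forecast of 38.0 kcal/mol for the barrier in electronic energy at B3LYP-D3/TZVP in the gas phase (above the reactant as the data set optimised it on its own) came out 2.8 kcal/mol too low. How do the two sides compare? The calculation gives a reaction energy in electronic energy at B3LYP-D3/TZVP in the gas phase (between the molecules of the two sides, each as the data set optimised it on its own) that comes to -28.3 kcal/mol. For the way back, from the carbonyl product to the reactant, the calculation gives a reverse barrier of 69.1 kcal/mol in electronic energy at B3LYP-D3/TZVP in the gas phase (above the product as the data set optimised it on its own).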